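In `COC(OC)/[C:5]([CH:1]=[CH2:4])=[CH:3]/[CH:8]=[C:6]=O>>COC(OC)[C:5]1=[CH:1][CH2:4][C:6](=O)[CH:8]=[CH:3]1` you have one bond to make, C6-C4, and none to break outright. The step drawn here, read from left to right, is a six-electron ring closure of a dienylketene to a cyclohexa-2,4-dienone. What is the reactant, then? C6 is the ketene carbon, doubly bonded to its oxygen and also doubly bonded to C8. C8 is joined by a single bond to C3, and C3 is doubly bonded to C5. C5 carries two groups: a vinyl group, made up of C1 and its methylene end C4, and a dimethoxymethyl group, a carbon with two methoxy groups and one hydrogen. Where are the two ends of this chain? They are C6 and C4, and C6-C4 closes a six-membered ring of C6, C8, C3, C5, C1 and C4. What happens to the other bonds of that ring? C6-C8 drops to a single bond, C8-C3 rises to a double bond, C3-C5 drops to a single bond, C5-C1 rises to a double bond, and C1-C4 drops to a single bond. C6 is now a ring ketone carbon, and C4 is a ring methylene. On geometries from B3LYP-D3(BJ)/def2-SVP throughout: electronic energies in the gas phase, with barriers from the reactant at its lowest located minimum. -0.8 kcal/mol: by so much this step's barrier moves from M06-2X/def2-TZVP, 14.2 kcal/mol, to ωB97M-V/def2-TZVP, 13.4 kcal/mol. Its class, 115 steps computed alike, has a median of -0.7 kcal/mol for that change, with eight of ten from -1.1 kcal/mol to -0.4 kcal/mol: this step lies inside that span. Take the barrier at M06-2X/def2-TZVP of a next step computed alike and add the median of its class; the barrier at ωB97M-V/def2-TZVP should lie within 0.4 kcal/mol of that: of the steps counted, eight of ten or more bear that out. This step itself: 14.2 kcal/mol at M06-2X/def2-TZVP against 13.4 kcal/mol at ωB97M-V/def2-TZVP, 0.8 kcal/mol apart; with the median added 13.5 kcal/mol, 0.1 kcal/mol apart: within the allowance. This step is itself among the 115 steps counted.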